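Let me lay out the step as drawn: `C1C2[C@H]([C@@H](C)CC[C@H]1[C:3](=[CH2:8])C(NCc1cn(nn1)Cc1cccc(c1)C)=O)CC(C=2C)=O.F[C:7](F)F>>[C@H]12C(=C(C)C(=O)C1)C[C@H]([C:3]([CH2:8][C:7](F)(F)F)C(NCc1nnn(c1)Cc1cccc(C)c1)=O)CC[C@@H]2C`.

I read the groups. C8 is a terminal methylene, with two hydrogens on it, and it is double-bonded to C3. C3 bears an amide carbonyl group and a ring carbon. The amide nitrogen carries a methylene linked to a triazole ring. C7 is the radical carbon of the trifluoromethyl radical, with three fluorines on it.

Now the bonds. One bond forms: C8-C7. No bond breaks. C8-C3 becomes single. In the product C3 carries the unpaired electron, beside the amide carbonyl group, and the trifluoromethyl group stands on C8.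

In kind, the step is an attack of a carbon radical on the methylene carbon of an alkene that bears a carbonyl group.

I put my questions plainly. How long is the new bond at the saddle point? How much has the double bond changed there? How large is the barrier?

I begin with the reactant, which has a C8-C3 separation of 1.33 Å at the path's reactant end. Next come C8-C7 at 2.49 Å at the saddle point and C8-C3 at 1.34 Å in the transition state. I close the geometry with C8-C7 of length 1.52 Å at the path's product end and C8-C3 at 1.49 Å in the path's last minimum.

That settles the lengths, so I turn to the climb. I need an energy now, and the zero is the complex of both partners, in gas-phase electronic energy. The source of energies and geometries is the neural network potential OrbMol v2. The step faces a 3.1 kcal/mol barrier. Where does the energy land? This step has a reaction energy of -39.9 kcal/mol, from the first minimum to the last. A single conformer and arrangement of the partners was followed, and a lower one may exist. The potential mimics ωB97M-V with def2-TZVPD.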